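Two small molecules meet here, methanol and a vinyl hydroperoxide whose peroxide group sits on one carbon of the double bond: `[OH:4][CH3:5].C=[CH:6][O:1]O>>[O:4]=[CH2:5].O[OH:1].C=[CH2:6]`. The products as drawn are formaldehyde, hydrogen peroxide and ethylene. Two bonds form, H5-C6 and H4-O1. Three bonds break, C5-H5, O4-H4 and C6-O1. The reacting atoms make a ring of six at the transition state. In the calculation, at either end of the path the molecules lie side by side in one complex.

Atom by atom, the IAO charge, at B3LYP-D3(BJ)/def2-SVP, in e at the reactant end of the path, then at the transition state, then at the product end: H5 0.11, 0.10, 0.14; C5 -0.16, 0.04, 0.15; O4 -0.54, -0.42, -0.34; H4 0.34, 0.35, 0.35; O1 -0.17, -0.26, -0.38; C6 0.06, -0.04, -0.28.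

C5 is the methanol carbon, bonded to the hydroxyl oxygen O4 and to the hydrogen H5 that leaves it, and among the named atoms C5 has become more positive by 0.20 e on the way to the transition state, more than any other. About half of the shift in charge on the named atoms is done by the transition state.

Again reactant end, transition state, product end of the path: the Wiberg orders (IAO basis, at B3LYP-D3(BJ)/def2-SVP) of the bonds that change: H5-C6 0.00, 0.63, 0.96; H4-O1 0.04, 0.31, 0.79; C5-H5 0.95, 0.31, 0.00; O4-H4 0.83, 0.55, 0.08; C6-O1 1.04, 0.55, 0.00; C5-O4 1.00, 1.35, 1.96.

C5-H5 is a bond of the methyl group of methanol, while H4-O1 joins the hydroxyl hydrogen to the peroxide oxygen that sat on the vinyl carbon C6. For these bonds the computed orders show that of the bonds that form or break, C5-H5, which breaks, has come furthest at the transition state, 67% of its change in bond order, and H4-O1, which forms, least, 36%. The synchronicity at the transition state is 0.84: it is counted only over the bonds that form or break (H5-C6, H4-O1, C5-H5, O4-H4 and C6-O1), not over those that only change their order, and 1 would mean that all of them have gone through the same share of their change in bond order.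

The methanol carbon keeps its oxygen neighbour O4 in formaldehyde, where the drawing has a double bond between them. Added up over the changing bonds that end at one atom, the Wiberg orders at the reactant end of the path, at the transition state and at the product end come to: C5 (C5-H5 and C5-O4): 1.95, 1.66, 1.96, lowest at the transition state.

For this double hydrogen transfer from methanol to the vinyl hydroperoxide the calculation gives a barrier in electronic energy above the separated molecules at ωB97M-V/def2-TZVP//B3LYP-D3(BJ)/def2-SVP in the gas phase that comes to 78.2 kcal/mol.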